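`C[C@:1]1(c2ccc([N+](=O)[O-])cc2)[CH2:6][C:5](=O)[O:4]1`

Look at C1: it carries a methyl group and a para-nitrophenyl group, and it is bonded to the ring oxygen O4 and to the methylene carbon C6. C6 is joined to the carbonyl carbon C5, and C5 is joined to O4. The ring in the reactant has four members. What has to happen? C1-O4 breaks and C6-C5 breaks, C6-C1 gains double-bond character, and O4-C5 rises to a double bond. What leaves is `O=[C:5]=[O:4]`, and what stays is the alkene `[CH2:6]=[C:1](C)c1ccc([N+](=O)[O-])cc1`.

How hard should that be? The forecaster reasoned that the methyl group and the aryl ring would assist the loss of O4 from C1. It thought the nitro group would work against that help. The forecaster judged that the barrier would sit somewhat under a typical one for this kind of ring opening. The forecaster expected a moderately downhill reaction because two pieces and a very stable carbon dioxide would form.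

Now to the calculation, and to its convention: barriers are counted from the reactant at its lowest located minimum; unless something else is named they are given in electronic energy, in the gas phase, at ωB97M-V/def2-TZVP//B3LYP-D3(BJ)/def2-SVP. How high is the saddle point? The calculation finds a barrier in electronic energy above the reactant at its lowest located minimum at ωB97M-V/def2-TZVP//B3LYP-D3(BJ)/def2-SVP in the gas phase that comes to 39.4 kcal/mol. The blind forecast of 33.0 kcal/mol for the barrier in electronic energy above the reactant at its lowest located minimum at ωB97M-V/def2-TZVP//B3LYP-D3(BJ)/def2-SVP in the gas phase lies 6.4 kcal/mol under the calculated value.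

But which energy do you mean when you say barrier? Zero-point energy is the vibrational energy that a molecule keeps even in its lowest vibrational state. Bring that term in and you reach a barrier in electronic energy with zero-point energy above the reactant at its lowest located minimum at ωB97M-V/def2-TZVP//B3LYP-D3(BJ)/def2-SVP in the gas phase that comes to 37.0 kcal/mol. Next on the ladder stands a barrier in enthalpy above the reactant at its lowest located minimum at ωB97M-V/def2-TZVP//B3LYP-D3(BJ)/def2-SVP in the gas phase that comes to 37.4 kcal/mol.

Free energy comes next, and you meet four variants of it. The opening variant is a barrier in free energy (harmonic, 1 atm) above the reactant at its lowest located minimum at ωB97M-V/def2-TZVP//B3LYP-D3(BJ)/def2-SVP in the gas phase that comes to 36.5 kcal/mol. Its neighbour is a barrier in free energy (low modes after Grimme, 1 atm) above the reactant at its lowest located minimum at ωB97M-V/def2-TZVP//B3LYP-D3(BJ)/def2-SVP in the gas phase that comes to 36.6 kcal/mol. Then the standard state changes, which gives a barrier in free energy (harmonic, 1 M) above the reactant at its lowest located minimum at ωB97M-V/def2-TZVP//B3LYP-D3(BJ)/def2-SVP in the gas phase that comes to 36.5 kcal/mol. The final variant is a barrier in free energy (low modes after Grimme, 1 M) above the reactant at its lowest located minimum at ωB97M-V/def2-TZVP//B3LYP-D3(BJ)/def2-SVP in the gas phase that comes to 36.6 kcal/mol.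

From where do you count? The path has a starting minimum of its own, and counting from there yields a barrier in electronic energy above the minimum at the reactant end of the path at ωB97M-V/def2-TZVP//B3LYP-D3(BJ)/def2-SVP in the gas phase that comes to 39.4 kcal/mol.

What about the two sides as finished molecules? The calculation reports a reaction energy in electronic energy between the separate, relaxed molecules of the two sides at ωB97M-V/def2-TZVP//B3LYP-D3(BJ)/def2-SVP in the gas phase that comes to -7.8 kcal/mol. The blind forecast of -14.0 kcal/mol for the reaction energy in electronic energy between the separate, relaxed molecules of the two sides at ωB97M-V/def2-TZVP//B3LYP-D3(BJ)/def2-SVP in the gas phase lies 6.2 kcal/mol under the calculated value.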